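`c1coc(-c2cc[n:3][c:2]([N:6]=[N+:5]=[N-:7])c2)n1`

C2 of the pyridine ring carries the azide through N6, and the atom next to C2 in the ring is the pyridine nitrogen N3. N7 is the far end of the azide. An oxazole ring sits on the ring carbon two places along from C2, on the side away from N3. The step as drawn is `c1coc(-c2cc[n:3][c:2]([N:6]=[N+:5]=[N-:7])c2)n1>>c1coc(-c2cc[n:3]3[n:7][n:5][n:6][c:2]3c2)n1`. The step drawn here, read from left to right, is an azide-tetrazole ring closure. The N3-N7 bond forms. In the product, a five-membered ring of four nitrogens and one carbon shares an edge with the six-membered ring.

How hard should the closure be, judged from the structures alone? The forecaster reasoned that the azide stands ready beside N3 and has only to bend toward it. It expected the lone pair on N3 to attack N7. The oxazole group should weaken N3 slightly as a nucleophile and raise the barrier a little. And where should the closure end? The forecaster thought that the new bond and the tetrazole ring would outweigh the loss of the azide. It expected a net release of energy, with the oxazole group weighing slightly against the closed form.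

How high is the climb in the calculation, and what exactly is being quoted? Barriers are counted from the reactant at its lowest located minimum; unless something else is named they are given in electronic energy, in the gas phase, at ωB97M-V/def2-TZVP//B3LYP-D3(BJ)/def2-SVP. On that footing the calculation arrives at a barrier in electronic energy above the reactant at its lowest located minimum at ωB97M-V/def2-TZVP//B3LYP-D3(BJ)/def2-SVP in the gas phase that comes to 20.1 kcal/mol. The blind forecast of 21.0 kcal/mol for the barrier in electronic energy above the reactant at its lowest located minimum at ωB97M-V/def2-TZVP//B3LYP-D3(BJ)/def2-SVP in the gas phase came out 0.9 kcal/mol too high, which counts as a hit.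

Does bare electronic energy tell the whole story? With zero-point energy included, the calculation has a barrier in electronic energy with zero-point energy above the reactant at its lowest located minimum at ωB97M-V/def2-TZVP//B3LYP-D3(BJ)/def2-SVP in the gas phase that comes to 19.6 kcal/mol. Enthalpy brings in the thermal terms, and the climb stands as a barrier in enthalpy above the reactant at its lowest located minimum at ωB97M-V/def2-TZVP//B3LYP-D3(BJ)/def2-SVP in the gas phase that comes to 19.0 kcal/mol. What of free energy? Here the calculation has a barrier in free energy (harmonic, 1 atm) above the reactant at its lowest located minimum at ωB97M-V/def2-TZVP//B3LYP-D3(BJ)/def2-SVP in the gas phase that comes to 20.4 kcal/mol.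

The soft vibrations deserve a second look. The treatment of low modes after Grimme places the entropy of each vibration between that of a harmonic oscillator and that of a free rotor, closer to the rotor the softer the vibration, while zero-point energy and enthalpy stay harmonic. That treatment yields a barrier in free energy (low modes after Grimme, 1 atm) above the reactant at its lowest located minimum at ωB97M-V/def2-TZVP//B3LYP-D3(BJ)/def2-SVP in the gas phase that comes to 20.3 kcal/mol. The standard state remains to be tested: the harmonic count on a concentration basis shows a barrier in free energy (harmonic, 1 M) above the reactant at its lowest located minimum at ωB97M-V/def2-TZVP//B3LYP-D3(BJ)/def2-SVP in the gas phase that comes to 20.4 kcal/mol. The low-mode count on that basis shows a barrier in free energy (low modes after Grimme, 1 M) above the reactant at its lowest located minimum at ωB97M-V/def2-TZVP//B3LYP-D3(BJ)/def2-SVP in the gas phase that comes to 20.3 kcal/mol.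

From where else could the count begin? One molecule reacts here, and the path has a minimum of its own at the reactant end. The path shows a barrier in electronic energy above the minimum at the reactant end of the path at ωB97M-V/def2-TZVP//B3LYP-D3(BJ)/def2-SVP in the gas phase that comes to 20.1 kcal/mol.

Where does the step lead? The step has a reaction energy of -4.8 kcal/mol in electronic energy between the separate, relaxed molecules of the two sides at ωB97M-V/def2-TZVP//B3LYP-D3(BJ)/def2-SVP in the gas phase. The path has a reaction energy of -4.7 kcal/mol in electronic energy between the minima at the two ends of the path at ωB97M-V/def2-TZVP//B3LYP-D3(BJ)/def2-SVP in the gas phase. The same path has a reaction energy of 0.7 kcal/mol in electronic energy between the minima at the two ends of the path at B3LYP-D3(BJ)/def2-SVP in the gas phase. As for the balance of the step, the blind forecast of -4.0 kcal/mol for the reaction energy in electronic energy between the separate, relaxed molecules of the two sides at ωB97M-V/def2-TZVP//B3LYP-D3(BJ)/def2-SVP in the gas phase came out 0.8 kcal/mol too high, which counts as a hit.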